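`CO[C:8]1=[CH:3][C@H:7]2[C:4](=O)[O:11][C@@H:2]1[C:9](C)=[C:1]2Br>>CO[c:8]1[cH:3][cH:7][c:1](Br)[c:9](C)[cH:2]1.O=[C:4]=[O:11]`

`CO[C:8]1=[CH:3][C@@H:7]2[C:4](=O)[O:11][C@H:2]1[C:9](C)=[C:1]2OC>>CO[c:8]1[cH:3][cH:7][c:1](OC)[c:9](C)[cH:2]1.O=[C:4]=[O:11]`

The two reactions shown share their class: either one, taken from left to right as drawn, is a retro-Diels-Alder loss of carbon dioxide from the bicyclic adduct of a 2-pyrone and an alkyne.

The bromo member carries a bromine atom on C1 where the methoxy member carries a methoxy group; this is the single change between the two structures. Each left-hand side is one bicyclic molecule with the bridgehead atoms C7 and C2, joined by three bridges of two atoms each: C3-C8 and C1-C9, both drawn double, and the ester bridge C4-O11. Each right-hand side holds two molecules: carbon dioxide, built from C4, O11 and the carbonyl oxygen, and a benzene ring of C8, C3, C7, C1, C9 and C2. In both reactions two bonds break, C7-C4 and C2-O11, and O11-C4 rises to a double bond. C7-C3, C7-C1, C8-C2 and C2-C9, drawn single on the left, are bonds of the benzene ring on the right, as are C3-C8 and C1-C9, drawn double on the left. The changed group stands on C1 on both sides. On the left, C1 is bonded to C7, one end of the breaking C7-C4 bond, and C1 is itself an end of C7-C1 and C1-C9. On the right, C1 is a ring carbon between C7 and C9, across the ring from C8.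

Either member's reaction energy is a difference between the separate, relaxed molecules of the two sides: right-hand side less left-hand side; what is compared throughout is the electronic reaction energy in the gas phase; the structures of reactants and products were optimised once, at B3LYP-D3(BJ)/def2-SVP, and both levels use them; two reaction energies within 1.0 kcal/mol of each other are too close to call; otherwise the more negative one is named as the lower. At B3LYP-D3(BJ)/def2-SVP, -44.3 kcal/mol is computed as the reaction energy of the bromo member, -45.8 kcal/mol as that of the methoxy member; the two differ by 1.5 kcal/mol, with the methoxy member the lower. At ωB97M-V/def2-TZVP the bromo member shows a reaction energy of -41.1 kcal/mol, the methoxy member one of -42.2 kcal/mol, so that the methoxy member lies 1.1 kcal/mol lower. The difference, the methoxy member's reaction energy less the bromo member's, is itself a reaction energy: that of a formal exchange, the methoxy member's reaction run forwards and the bromo member's run backwards. Between B3LYP-D3(BJ)/def2-SVP and ωB97M-V/def2-TZVP the shifts in reaction energy are +3.2 kcal/mol for the bromo member, +3.6 kcal/mol for the methoxy member; the difference between the two changes by 0.4 kcal/mol, from -1.5 kcal/mol to -1.1 kcal/mol. The count for this class covers 326 pairs built from 245 reactions: 0.3 kcal/mol is the median size of a difference's change, 3.7 kcal/mol that of a reaction energy's shift; in eight pairs out of ten the change is 0.6 kcal/mol or less; of 247 pairs with a lower member at B3LYP-D3(BJ)/def2-SVP, that member is still the lower at ωB97M-V/def2-TZVP in 227, the other one in none, and the call is too close in 20; this pair was itself counted. On a further pair from this class, the difference at B3LYP-D3(BJ)/def2-SVP serves as the estimate at ωB97M-V/def2-TZVP, to within 0.6 kcal/mol eight times out of ten; the lower member stays the lower in 227 of 247 pairs that can be ranked; single reaction energies are shifted at least twice as much, 3.7 kcal/mol against 0.3 kcal/mol in the median; agreement between the two settings is counted; the accuracy of either level is a separate matter. The rule, applied to this pair, misses by 0.4 kcal/mol, within the 0.6 kcal/mol allowed; and the methoxy member keeps the lower reaction energy from B3LYP-D3(BJ)/def2-SVP to ωB97M-V/def2-TZVP.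

How often such an estimate holds was counted on some computed cases of the class; for further cases it may hold less often.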